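What barrier does the step below have, and what does its transition state look like? A forecaster answered this from the drawing alone. It saw the two reactants, the product, the bonds that change, the level and the medium. It saw no energy, no length and no other number of the calculation.

The step as drawn is `C[C:7][O:6]C.CC(C)[SiH:8](C)C>>CC(C)[Si:8](C)(C)[C@@H:7](C)[O:6]C`. As drawn, from left to right, this step is an insertion of a singlet carbene into the Si-H bond of a hydrosilane. Partner A is `C[C:7][O:6]C`, which bears O6 and C7, and partner B is `CC(C)[SiH:8](C)C`, which bears Si8 and H8. In partner A, C7 has two neighbours: a methyl group and O6, which carries a methyl group of its own. In partner B, Si8 carries an isopropyl group, two methyl groups and H8. The drawing shows two bonds forming, C7-Si8 and C7-H8, and one breaking, Si8-H8. In the product, C7 has four neighbours: Si8, the former H8, O6 and its methyl group. The isopropyl group and the two methyl groups stay on Si8 throughout.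

The forecaster reasoned that the lone pair on O6 would donate into the empty p orbital on C7. It reasoned that this donation would make capture of the hydride at C7 less favorable, so a barrier should remain. The forecaster expected the Si8-H8 bond to be weak and easily stretched. It expected a strongly exothermic step, and that should keep the transition state early. The forecaster pictured Si8-H8 stretched only moderately at the transition state. It expected C7-Si8 to be still long there and to close on the descent to the product. The forecaster concluded that the transition state would resemble the reactants. It guessed a value for each of these two lengths and one for the barrier above the separated molecules.

The calculation takes over from here, beginning with the energies. The level is ωB97M-V/def2-TZVP//B3LYP-D3(BJ)/def2-SVP in the gas phase and the energies are given in electronic energy, unless something else is named; a barrier is counted from the separated molecules. What does the whole step release? The calculation arrives at a -72.6 kcal/mol reaction energy in electronic energy between the separate, relaxed molecules of the two sides at ωB97M-V/def2-TZVP//B3LYP-D3(BJ)/def2-SVP in the gas phase. How high is the saddle point? The step needs a barrier in electronic energy above the complex of the two partners at ωB97M-V/def2-TZVP//B3LYP-D3(BJ)/def2-SVP in the gas phase that comes to 2.7 kcal/mol. Next comes a barrier in electronic energy above the separated molecules at ωB97M-V/def2-TZVP//B3LYP-D3(BJ)/def2-SVP in the gas phase that comes to -1.6 kcal/mol. On the height of the saddle point, the blind forecast of 9.0 kcal/mol for the barrier in electronic energy above the separated molecules at ωB97M-V/def2-TZVP//B3LYP-D3(BJ)/def2-SVP in the gas phase was 10.6 kcal/mol too high. Counted from the separated molecules this barrier is negative: the two first bind to a complex 4.3 kcal/mol below them, and the saddle point still lies below where they started.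

What does it cost each partner to take on the saddle-point shape? The electronic distortion energy of partner B at B3LYP-D3(BJ)/def2-SVP in the gas phase, 6.1 kcal/mol, is larger than that of partner A, 0.5 kcal/mol. Between the two stands an electronic interaction energy of -9.8 kcal/mol between the two distorted partners at the transition state at B3LYP-D3(BJ)/def2-SVP in the gas phase.

Now the atoms themselves, starting with the new bond to silicon. The product end has C7-Si8 measuring 1.92 Å at the product end of the path, and the optimised saddle point has C7-Si8 measuring 2.46 Å at the transition state. The forecast of 2.45 Å for C7-Si8 was 0.01 Å too short, which counts as a hit. For the bond that breaks, the path runs from Si8-H8 measuring 1.50 Å at the reactant end of the path to Si8-H8 measuring 1.53 Å at the transition state. The forecast of 1.65 Å for Si8-H8 was 0.12 Å too long. The remaining drawn bond shows C7-H8 measuring 1.11 Å at the product end of the path, against C7-H8 measuring 2.10 Å at the transition state.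

Lengths alone leave open how far each bond has come, so the electronic structure is the next thing to read. Bond orders are Wiberg bond orders in the IAO basis and charges are IAO charges, at B3LYP-D3(BJ)/def2-SVP. The saddle point carries a bond order of 0.26 for C7-Si8 at the transition state, a bond order of 0.12 for C7-H8 and a bond order of 0.78 for Si8-H8. Set against the two ends of the path, C7-Si8 has made 31% of its change in bond order. In the same way, C7-H8 has made 13% of its change in bond order, and Si8-H8 has made 14% of its change in bond order. C7-Si8 is further along than C7-H8 at the transition state. On average the three forming and breaking bonds stand at 19% of their change in bond order at the transition state. As for the position of the saddle point along the path, the blind forecast that the transition state would be early holds: the saddle point is early.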